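`N#CC[C@H:8]1[CH2:9][CH2:7][C:4]1=O`

C8-C9 and C7-C4 are the two bonds that break, and C8-C4 and C9-C7 are the two that each rise to a double bond, in `N#CC[C@H:8]1[CH2:9][CH2:7][C:4]1=O>>N#CC[CH:8]=[C:4]=O.[CH2:9]=[CH2:7]`. The step drawn here, read from left to right, is a [2+2] cycloreversion of a cyclobutanone to a ketene and an alkene.

No two atoms that start out unbonded end up bonded: C8 and C4 are already neighbours in the ketone, and so are C9 and C7. Take the ketone itself, `N#CC[C@H:8]1[CH2:9][CH2:7][C:4]1=O`. Its ring has four atoms, all of them carbon. Walking round it, C8 is joined to C9, C9 to C7, C7 to C4, and C4 back to C8. C4 is the carbonyl carbon and carries a doubly bonded oxygen. C9 and C7 are plain methylene carbons, each with two hydrogens and nothing on it beyond its ring neighbours. C8 has one hydrogen and a cyanomethyl group, which is a methylene carrying a cyano group, and C8 is the stereocentre as drawn. The cyano carbon stands two bonds away from C8, and the cyano group sits directly on no ring atom.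

C4 has two ring neighbours: C8, with the substituent, and C7, a bare methylene. Of the two breaking bonds, C7-C4 is attached to the carbonyl carbon, and C8-C9 is attached to the substituted carbon.

Cut those two bonds and the ring comes apart into two fragments, each holding two of the former ring atoms. C8 and C4 leave as the ketene `N#CC[CH:8]=[C:4]=O`. C8 keeps its hydrogen and the cyanomethyl group and is doubly bonded to C4, and C4 stays doubly bonded to oxygen. With three neighbours on C8, the stereocentre of the ketone is gone. C9 and C7 leave as ethene, `C=C`, with their two hydrogens each and nothing else. The cyanomethyl group goes whole with the ketene, and its methylene and cyano group take no part in the bond changes as drawn. One neutral molecule gives two neutral molecules, no atom carries a formal charge at either end, and every atom of the ketone turns up in one of the two products.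

How far a bond has come means the share that it has made of its change in Wiberg bond order between the path's two ends; energies are electronic, at B3LYP-D3(BJ)/def2-SVP, in the gas phase, counted from the minimum at the reactant end of the path. 50.3 kcal/mol is the barrier, +28.2 kcal/mol the reaction energy. The saddle point has C8-C9 at 2.56 Å (bond order 0.28) and C7-C4 at 1.76 Å (bond order 0.59). The 32 steps of its class, computed alike, have a median of 52% for how far the two breaking bonds have come at the saddle point, and eight of ten lie between 49% and 56%; here it is 55% on the mean: this step lies at the upper edge of that span. Of these steps the half with a reaction energy of +22.7 kcal/mol or under has its saddle points at a median of 51%, the other half at 52%: in this class the two halves do not part clearly; this step is of the more uphill half. Its class beside two others computed alike, in the order of their median reaction energies; each gives that median and the median of how far the bonds have come at the saddle points: 196 steps of the kind a retro-Diels-Alder loss of dinitrogen from the bicyclic adduct of an azine and an alkene: -35.2 kcal/mol, 39%; 162 steps of the kind a [3,3]-sigmatropic rearrangement of an allylic cyanate or thiocyanate to an isocyanate or isothiocyanate: -29.8 kcal/mol, 38%; this step's own class, 32 steps: +22.7 kcal/mol, 52%. Of every 100 steps of this step's class 97 have the bond in C8-C9's place further along at the saddle point, 0 the one in C7-C4's place, and in 3 the two are level or no call can be made; in this step C8-C9 is the further along.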